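`C[C@H:7]1[CH:9]=[C:1](c2ccccc2Cl)[CH2:2][N:8]=[N:3]1`

C7-N3 and C2-N8 are the two bonds that break; no bond forms between atoms that were apart. The rest happens among atoms already joined: C7-C9 rises to a double bond, C1-C2 rises to a double bond, C9-C1 drops to a single bond, and N8-N3 rises to a triple bond.

Reactant: `C[C@H]1C=C(c2ccccc2Cl)CN=N1`, a single molecule, a six-membered ring with two neighbouring nitrogens in it. With labels it reads `C[C@H:7]1[CH:9]=[C:1](c2ccccc2Cl)[CH2:2][N:8]=[N:3]1`. Going round the ring: N3, C7, C9, C1, C2, N8, then back to N3. The ring's nitrogen-nitrogen double bond lies between N8 and N3, its carbon-carbon double bond between C9 and C1. C7 is the stereogenic carbon: it holds a methyl group and a hydrogen, and it stands between N3 and C9. C9 holds one hydrogen. C1 holds the aryl group, a phenyl ring with a chlorine on the carbon next to the point of attachment. C2 is a methylene between C1 and N8. Each nitrogen therefore has one carbon neighbour in the ring, C7 for N3 and C2 for N8.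

Products: two molecules. N8 and N3 leave as dinitrogen, `N#N`, with neither carbon attached. The other product, `C=C(/C=C/C)c1ccccc1Cl`, is an open chain, labelled `C/[CH:7]=[CH:9]/[C:1](c1ccccc1Cl)=[CH2:2]`. Its four chain carbons run C7, C9, C1, C2, with a single bond in the middle and a double bond on each side. The methyl group stays on C7, which now holds one hydrogen and is no longer stereogenic; the double bond at C7 and C9 is drawn (E). The aryl group stays on C1, and C2 is now the terminal methylene end of the chain. The whole change in one line: `C[C@H:7]1[CH:9]=[C:1](c2ccccc2Cl)[CH2:2][N:8]=[N:3]1>>C/[CH:7]=[CH:9]/[C:1](c1ccccc1Cl)=[CH2:2].[N:8]#[N:3]`.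

As drawn, this reaction is a retro-Diels-Alder loss of dinitrogen from a 3,6-dihydropyridazine to a diene; a card of that class is counted over 36 such reactions that we have computed ourselves, each with a path that joins its two ends; all of them are computed here along the path that forms the new stereogenic double bond in the (E) form, start from a 3,6-dihydropyridazine with groups beside nitrogen and on the double bond, and vary in the group on a double-bond carbon of 3,6-dihydropyridazine, with a fixed methyl group on the saturated ring carbon on the far side of the double bond. At ωB97M-V/def2-TZVP//B3LYP-D3(BJ)/def2-SVP in the gas phase, all energies are electronic; a barrier counts from the minimum at the reactant end of the path. The card's barriers have a median of 12.3 kcal/mol; eight of ten lie between 11.6 kcal/mol and 12.9 kcal/mol. How far such an estimate carries, the members show: left out in turn and given the median of the others, they are missed by 0.5 kcal/mol on the mean; for 97% of them the estimate lies within two kcal/mol. For this reaction the estimate, the median of the other members, is 12.3 kcal/mol. Calculated, the barrier is 12.1 kcal/mol. Among the card's barriers this one lies inside the span that holds eight of ten. The estimate came out 0.2 kcal/mol too high, a miss smaller than the card's mean error of 0.5 kcal/mol. At the saddle point, C7-N3 measures 1.84 Å to 1.90 Å in eight of ten of the card's reactions, 1.87 Å by the card's estimate and 1.88 Å in the calculation; C2-N8 measures 1.74 Å to 1.81 Å in eight of ten of the card's reactions, 1.78 Å by the card's estimate and 1.77 Å in the calculation. By how far its bonds have changed, this is an early transition state.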